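`C/[CH:9]=[N:1]\[C:7](N)=[CH:6]/C`

Which bonds have to be made, and which have to drop to a single bond, among C9, N1, C7 and C6 in this step: `C/[CH:9]=[N:1]\[C:7](N)=[CH:6]/C>>C[CH:9]1[N:1]2[C:7]1(N)[CH:6]2C`? The class of this step gathers steps that start from one molecule, drawn from a public data set and recomputed alike, in each of which, as here, a carbon-carbon bond forms, a carbon-nitrogen bond forms, a carbon-carbon double bond becomes a single bond and a carbon-nitrogen double bond becomes a single bond. For the class it counts which bonds change and which of them share an atom, nothing else in the molecule; no member has more than 9 non-hydrogen atoms.

Read the drawing with me. The reactant is one open chain, with no ring anywhere. What sits along it? C9 carries a methyl group and one hydrogen, and it is double-bonded to N1. N1 bears no hydrogen and has a single bond to C7. C7 carries an amino group and is double-bonded to C6, and C6 carries a methyl group and one hydrogen. You are looking at a row of four atoms, C9, N1, C7, C6, with a double bond at each end of the row and a single bond in its middle. What has to happen to that row? C7-C9 forms, and C6-N1 forms. C7-C6 drops to a single bond, and C9-N1 drops to a single bond. And what is new in the product? You now have two three-membered rings, one of C9, N1 and C7, the other of C6, N1 and C7, and they share the bond between N1 and C7. N1 is bonded to three ring carbons, and C7 bears its amino group beside three ring bonds.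

Counted from the minimum at the reactant end of the path: electronic energies, gas phase, geometries from B3LYP-D3(BJ)/def2-SVP throughout. From B3LYP/def2-SVP to B3LYP-D3(BJ)/def2-SVP this step's barrier goes from 68.6 kcal/mol to 69.1 kcal/mol: by +0.5 kcal/mol. Of its class 91 steps are computed alike: for them that move has a median of -0.4 kcal/mol, and eight of ten lie between -1.6 kcal/mol and +0.5 kcal/mol: this step lies at the upper edge of that span. The class's median move is small, -0.4 kcal/mol, so it is the allowance that counts; the barrier at B3LYP-D3(BJ)/def2-SVP of a next step computed alike is estimated by its barrier at B3LYP/def2-SVP with the class's median added, give or take 1.2 kcal/mol: of the steps counted, eight of ten or more bear that out. If nothing is added, this step's barrier at B3LYP/def2-SVP is 0.5 kcal/mol off the one at B3LYP-D3(BJ)/def2-SVP; with the median added the sum reads 68.2 kcal/mol and misses by 0.9 kcal/mol: within the allowance; here the barrier at B3LYP/def2-SVP taken as it is lies nearer than the sum. This step is itself among the 91 steps counted.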